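Which bonds have to be made and broken in `Fc1cc(F)cc([C:2]#[N+:6][N-:4][CH:7]=[CH2:1])c1>>Fc1cc(F)cc([C:2]2=[N:6][N:4]=[CH:7][CH2:1]2)c1`? As drawn, from left to right, this step is a 1,5-electrocyclisation of an N-vinyl nitrile imine. You have to make one bond, C2-C1, and you break none. What are you starting from? In the reactant `[CH2:1]=[CH:7][N-:4][N+:6]#[C:2]c1cc(F)cc(F)c1`, the reacting atoms form an open chain, with C2 at one end and the methylene carbon C1 at the other: C2 is triply bonded to N6, N6 is bonded to N4, N4 to C7, and C7 is doubly bonded to C1. Formal charges stand on two neighbours, positive on N6 and negative on N4. And the other side? The product `Fc1cc(F)cc([C:2]2=[N:6][N:4]=[CH:7][CH2:1]2)c1` carries no formal charges and has a five-membered ring made of C2, N6, N4, C7 and C1, with the two nitrogens adjacent. Now look at the bonds that are drawn differently on the two sides. C2-N6 is triple on the left and double on the right. C7-C1 drops to a single bond. N4-C7 rises to a double bond. What sits at the reacting atoms? C2 carries a difluorophenyl ring, with both fluorines meta to C2. C1 has two hydrogens, C7 has one, and neither nitrogen has any. Reaction energies are differences between the reactant and the product, each at its lowest located minimum; electronic energies in the gas phase are used throughout; both levels are run on one set of geometries, from B3LYP-D3(BJ)/def2-SVP. The reaction energy of this step is -38.5 kcal/mol at B3LYP-D3(BJ)/def2-SVP, -50.9 kcal/mol at ωB97M-V/def2-TZVP, a shift of -12.4 kcal/mol. Within the class, over 133 counted steps, the median shift is -11.2 kcal/mol, with eight of ten between -12.4 kcal/mol and -10.3 kcal/mol; among those counted, this step lies at the lower end of that span. For a further step of this class, the reaction energy at ωB97M-V/def2-TZVP is estimated as the one at B3LYP-D3(BJ)/def2-SVP less 11.2 kcal/mol, give or take 1.2 kcal/mol, that span's farthest reach from its median; the margin tells how well the one level can stand in for the other in this class, not how accurate either is. On this step: -38.5 kcal/mol less 11.2 kcal/mol gives -49.7 kcal/mol; the calculation at ωB97M-V/def2-TZVP has -50.9 kcal/mol, 1.2 kcal/mol away, inside the margin.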